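`Clc1ccc([C:9](/[CH:3]=[CH:7]\[CH:5]=[CH2:2])=[O:1])cc1`

I start with the bonds. C2-O1 forms. That is the only new bond, and no bond is broken outright. The rest is a reshuffle of the chain between the two ends. C9-O1 drops to a single bond. C3-C9 rises to a double bond. C7-C3 drops to a single bond. C5-C7 rises to a double bond. C2-C5 drops to a single bond.

Now the structures. The reactant is `Clc1ccc([C:9](/[CH:3]=[CH:7]\[CH:5]=[CH2:2])=[O:1])cc1`. I walk the chain: O1 is double-bonded to C9, C9 carries the chlorophenyl ring and C3, then come C7, C5 and the terminal methylene C2. The product is `Clc1ccc([C:9]2=[CH:3][CH:7]=[CH:5][CH2:2][O:1]2)cc1`. Here O1 is tied to C2, so a ring has closed. I count the members of that product ring: O1, C9, C3, C7, C5, C2. Six atoms, with the chlorophenyl group still on C9. The chlorine takes no part in any of the listed changes.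

So one molecule turns into one molecule, and every reacting atom belongs to the same chain. What I want next is a height. How high is the saddle point above the reactant? And how does that figure read when the same structures are handed to another level?

I fix the convention before any energy: what follows is electronic energy at B3LYP-D3(BJ)/def2-SVP in the gas phase wherever nothing else is named, with each barrier counted from the reactant at its lowest located minimum. The geometries come from that level, and the others are single points on them.

For the climb itself I find a 21.5 kcal/mol barrier in electronic energy above the reactant at its lowest located minimum at B3LYP-D3(BJ)/def2-SVP in the gas phase. Across the step, the two sides are separated by a -0.8 kcal/mol reaction energy in electronic energy between the separate, relaxed molecules of the two sides at B3LYP-D3(BJ)/def2-SVP in the gas phase.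

I go on with the same functional name, the dispersion correction left off. That yields a 23.1 kcal/mol barrier in electronic energy above the reactant at its lowest located minimum at B3LYP/def2-SVP//B3LYP-D3(BJ)/def2-SVP in the gas phase. The reaction energy there is a 0.3 kcal/mol reaction energy in electronic energy between the separate, relaxed molecules of the two sides at B3LYP/def2-SVP//B3LYP-D3(BJ)/def2-SVP in the gas phase. On the correction term alone: at B3LYP-D3(BJ)/def2-SVP, in electronic energy, the D3(BJ) dispersion term lowers the barrier, counted from the reactant at its lowest located minimum, by 1.5 kcal/mol.

Next I keep the correction and change the basis set. The single points return a 21.7 kcal/mol barrier in electronic energy above the reactant at its lowest located minimum at B3LYP-D3(BJ)/def2-TZVP//B3LYP-D3(BJ)/def2-SVP in the gas phase. Against the geometry's own level, going from B3LYP-D3(BJ)/def2-SVP to B3LYP-D3(BJ)/def2-TZVP//B3LYP-D3(BJ)/def2-SVP, in electronic energy in the gas phase, moves the barrier, counted from the reactant at its lowest located minimum, by 0.2 kcal/mol, which counts as about the same. Beside it stands a 1.2 kcal/mol reaction energy in electronic energy between the separate, relaxed molecules of the two sides at B3LYP-D3(BJ)/def2-TZVP//B3LYP-D3(BJ)/def2-SVP in the gas phase.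

One level is left on my list, with another functional name. What does it make of the two sides? It has a -4.3 kcal/mol reaction energy in electronic energy between the separate, relaxed molecules of the two sides at PBE0-D3(BJ)/def2-TZVP//B3LYP-D3(BJ)/def2-SVP in the gas phase. For the climb it has a 20.1 kcal/mol barrier in electronic energy above the reactant at its lowest located minimum at PBE0-D3(BJ)/def2-TZVP//B3LYP-D3(BJ)/def2-SVP in the gas phase. As for the shift, going from B3LYP-D3(BJ)/def2-SVP to PBE0-D3(BJ)/def2-TZVP//B3LYP-D3(BJ)/def2-SVP, in electronic energy in the gas phase, lowers the barrier, counted from the reactant at its lowest located minimum, by 1.5 kcal/mol.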